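Reading `CC(=O)[C:8]#[N+:9][N-:2]C.C1C[C:7](=[O:4])C1>>CC(=O)[C:8]1=[N:9][N:2](C)[C:7]2(CCC2)[O:4]1` from the left, an acetyl group sits on C8 and a methyl group sits on N2, with N9 between these two atoms and bearing no group of its own.

As drawn, from left to right, this step is a 1,3-dipolar cycloaddition of a nitrile imine to a carbonyl group.

The left-hand molecule, `CC(=O)[C:8]#[N+:9][N-:2]C`, offers a chain of three reacting atoms: C8, N9 and N2. C8 is joined to N9 by a triple bond, and N9 is joined to N2 by a single bond. N9 carries the formal plus charge and N2 the formal minus charge. The carbonyl of the acetyl group lies outside the reacting atoms: its carbon is bonded to C8, and it stands unchanged on both sides of the arrow.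

The partner, `C1C[C:7](=[O:4])C1`, is cyclobutanone, a ketone in a ring of four carbon atoms. C7 is the carbonyl carbon, double-bonded to O4, and its other two bonds go to methylene groups of the ring. O4 is bonded to C7 alone.

Two bonds form in this step: C8-O4 joins one end of the chain to the carbonyl oxygen, and N2-C7 joins the other end to the carbonyl carbon. C8-N9 drops to a double bond. O4-C7 drops to a single bond.

The product, `CC(=O)[C:8]1=[N:9][N:2](C)[C:7]2(CCC2)[O:4]1`, holds a new five-membered ring of C8, N9, N2, C7 and O4, and it carries no formal charges. C8 now bears the acetyl group, O4 and a double bond to N9. N2 bears the methyl group, N9 and C7. C7 is the one atom shared with the four-membered ring.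

Barriers from the separated molecules, in electronic energy, in the gas phase, on geometries optimised at B3LYP-D3(BJ)/def2-SVP. From M06-2X/def2-TZVP to ωB97M-V/def2-TZVP this step's barrier goes from 10.0 kcal/mol to 7.4 kcal/mol: by -2.6 kcal/mol. The 35 steps of its class computed alike show -2.0 kcal/mol in the median for that change, eight of ten between -3.3 kcal/mol and -1.5 kcal/mol: this step lies inside that span. For a next step of this class computed alike: add the class's median to the barrier at M06-2X/def2-TZVP and allow for 1.3 kcal/mol: in eight of ten or more of these steps the sum lay that near the barrier at ωB97M-V/def2-TZVP. This step's own sum, 8.0 kcal/mol, misses its barrier at ωB97M-V/def2-TZVP by 0.6 kcal/mol: within the allowance; without the median added the miss is 2.6 kcal/mol; this step is itself among the 35 steps counted.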